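The question is how high the barrier of the step `CC[C:5]#[N+:7][CH2-:6].O=C1OC[CH:8]=[CH:9]1>>CC[C:5]1=[N:7][CH2:6][C@H:9]2C(=O)OC[C@@H:8]12` is, how long its two forming bonds are at the transition state, and where on the path that state lies. The forecaster could see the structures, the bonds that change, the level, the medium and what was asked, with no number of the calculation in view. As drawn, from left to right, this step is a 1,3-dipolar cycloaddition of a nitrile ylide to an alkene. Partner A is `[CH2-:6][N+:7]#[C:5]CC`, which bears C5, C6 and N7, and partner B is `O=C1[CH:9]=[CH:8]CO1`, which bears C8 and C9. In partner A the chain runs from the ethyl group through C5 to N7 and on to the methylene carbon C6, with a formal positive charge on N7 and a formal negative charge on C6. In partner B, C8 and C9 are joined by the double bond of the ring, C9 stands next to the carbonyl carbon and C8 stands next to the ring methylene group. Partner B is a five-membered ring that holds the ester group. Two bonds form, C5-C8 and C6-C9. C8-C9 drops to a single bond. In the product, C5 is double-bonded to N7 and N7 is single-bonded to C6. The product holds two fused five-membered rings.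

From these structures the forecaster reasoned that partner A would be a strongly electron-rich dipole with a high-lying filled orbital. It reasoned that partner B would be a good electron-poor acceptor. The forecaster concluded that the filled orbital of the dipole would donate into the empty orbital of the alkene and that the barrier above the complex should be low. The forecaster reasoned that the loss of rotational and translational freedom would already be paid in forming the complex. The forecaster pictured the dipole as bent, with C5 behaving like a carbene and carrying the frontier orbital. It expected the C5-C8 distance at the transition state to be clearly the shorter of the two. It thought that C6 would stay further from C9 with the ester group stabilising the negative character developing there. A low barrier and a strongly exergonic ring closure should place the transition state early on the path.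

The first thing to settle is the height of the barrier. For the calculated energies, the level is ωB97M-V/def2-TZVP//B3LYP-D3(BJ)/def2-SVP in the gas phase, the energies are given in free energy (low modes after Grimme, 1 atm) and a barrier is counted from the complex of the two partners, unless something else is named. Keeping the structures of the saddle point and of the minima on both sides as B3LYP-D3(BJ)/def2-SVP gave them, the barrier in free energy (low modes after Grimme, 1 atm) above the complex of the two partners in the gas phase is 7.7 kcal/mol at B3LYP-D3(BJ)/def2-SVP, 8.5 kcal/mol at M06-2X/6-311+G(d,p), 8.5 kcal/mol at ωB97X-D/6-311+G(d,p), 9.2 kcal/mol at ωB97X-D/def2-SVP and 8.8 kcal/mol at ωB97M-V/def2-TZVP. The blind forecast of 11.0 kcal/mol for the barrier in free energy (low modes after Grimme, 1 atm) above the complex of the two partners at ωB97M-V/def2-TZVP//B3LYP-D3(BJ)/def2-SVP in the gas phase lies 2.2 kcal/mol over the calculated value. Beyond the saddle point the path ends at the product, with a reaction energy of -62.3 kcal/mol in free energy (low modes after Grimme, 1 atm) between the minima at the two ends of the path at ωB97M-V/def2-TZVP//B3LYP-D3(BJ)/def2-SVP in the gas phase. Along the path the bonds change in one stage.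

The next thing to settle is the geometry of the saddle point. The optimised structure has a C5-C8 distance of 2.34 Å at the transition state. The forecast of 2.20 Å for C5-C8 is 0.14 Å shorter than the calculated value and counts as a hit. The same structure has a C6-C9 distance of 2.62 Å. The forecast of 2.75 Å for C6-C9 is 0.13 Å longer than the calculated value and counts as a hit. The finished ring has a C5-C8 distance of 1.53 Å at the product end of the path and a C6-C9 distance of 1.55 Å.

What does it cost to bring the partners into these shapes? Distortion takes 7.7 kcal/mol of electronic energy to distort partner A into its transition-state shape at B3LYP-D3(BJ)/def2-SVP in the gas phase. Alongside it stands 4.4 kcal/mol of electronic energy to distort partner B into its transition-state shape at B3LYP-D3(BJ)/def2-SVP in the gas phase. The calculation also finds an electronic interaction energy of -14.6 kcal/mol between the two distorted partners at the transition state at B3LYP-D3(BJ)/def2-SVP in the gas phase.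

By bond order is meant the Wiberg bond order in the IAO basis, by charge the IAO charge, at B3LYP-D3(BJ)/def2-SVP. How much charge has moved at the saddle point? Partner A has given up 0.20 e of charge at the transition state, and partner B has taken up 0.20 e of charge at the transition state.

How far have the bonds come? The saddle point shows C5-C8 with a bond order of 0.26 at the transition state and C6-C9 with a bond order of 0.17. The bonds already present in the partners stand at C8-C9 with a bond order of 1.59 and C6-N7 with a bond order of 1.50. C5-C8 has made 27% of its change in bond order, and C6-C9 has made 18% of its change in bond order. The two forming bonds have made 22% of their change in bond order on average, and the structure has a synchronicity of 0.79 at the transition state. The blind forecast that the transition state would be early holds: this is an early transition state.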